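`N#CC[N:8]=[N+:2]=[N-:6].C[C:3](CO)=[CH2:4]>>C[C@:3]1(CO)[N:8](CC#N)[N:2]=[N:6][CH2:4]1`

An azide that bears a cyanomethyl group meets an alkene whose substituted carbon holds a methyl and a hydroxymethyl group. N8-C3 forms and N6-C4 forms, and a ring of five atoms closes. Of the three azide nitrogens and the two alkene carbons, is it the central, formally positive nitrogen whose charge changes most on the way to the transition state?

The azide is `N#CC[N:8]=[N+:2]=[N-:6]`, the alkene is `C[C:3](CO)=[CH2:4]`, and the ring compound is `C[C@:3]1(CO)[N:8](CC#N)[N:2]=[N:6][CH2:4]1`.

For the azide and the alkene, the reactant end of the path is one complex in which the two partners lie side by side.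

The IAO charges on the labelled atoms, at B3LYP-D3(BJ)/def2-SVP, in e, each at the reactant end of the path, at the transition state and at the product end: N8 -0.29, -0.23, -0.12; N2 0.33, 0.18, -0.03; N6 -0.16, -0.15, -0.18; C3 0.02, 0.06, 0.09; C4 -0.31, -0.31, -0.17.

N2 is the middle nitrogen of the azide, drawn with a formal positive charge between its two nitrogen neighbours, and among the labelled atoms N2 has become more negative by 0.15 e on the way to the transition state, more than any other.

The larger part of the shift in charge on the labelled atoms takes place after the transition state.

Bond by bond, the Wiberg order (IAO basis, at B3LYP-D3(BJ)/def2-SVP) at the reactant end of the path, the transition state, the product end: N8-C3 0.00, 0.26, 0.94; N6-C4 0.00, 0.36, 1.00; N8-N2 1.51, 1.41, 1.14; C3-C4 1.92, 1.54, 0.97; N2-N6 2.33, 2.09, 1.82.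

N8-C3 joins the nitrogen that holds the cyanomethyl group to the substituted alkene carbon, and N6-C4 joins the terminal nitrogen to the methylene end; at the transition state the bonds that form or break have gone through about the same share of their change in bond order: 28% to 36%.

Over the bonds that form or break (N8-C3 and N6-C4), and not over those that only change their order, the synchronicity at the transition state comes to 0.88; at 1 all of them would have gone through the same share of their change in bond order.

Reactant end of the path, transition state, product end: in that order, the sum of the Wiberg orders of the changing bonds that end at one atom: N2 (N8-N2 and N2-N6): 3.84, 3.50, 2.96, the transition state's neither the lowest nor the highest of the three by as much as 0.10.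

For the closure of the ring by N8-C3 and N6-C4 the calculation finds a barrier in electronic energy above the separated molecules at ωB97M-V/def2-TZVP//B3LYP-D3(BJ)/def2-SVP in the gas phase that comes to 17.1 kcal/mol.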